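Bonds to sort out in `Clc1ccc(C/[CH:7]=[O+:1]/[BH3-:3])cc1>>Clc1ccc(C[CH2:7][O:1][BH2:3])cc1`: H3-C7 forms, B3-H3 breaks. The step drawn here, read from left to right, is a hydride shift from boron to carbon in the Lewis adduct of a borane and a carbonyl compound.

Left side, for my own reference: a benzene ring with a chlorine para to a methylene group, and that methylene is bonded to C7. C7 is an aldehyde carbon. It has three neighbours: the methylene, its own hydrogen, and O1, which it holds by a double bond. O1 is also bonded to B3, and B3 has four neighbours: O1 and three hydrogens, H3 among them. Formal charges as drawn: plus on O1, minus on B3, so the molecule is neutral overall.

Right side: an alkoxyborane, with the para-chlorophenyl ring on a two-carbon chain that ends in O1. C7 has four neighbours here: the benzylic methylene, O1, and two hydrogens, the former H3 being one of them, which makes it a methylene carbon. C7-O1 drops to a single bond. O1 has two single bonds, one to C7 and one to B3, and carries no formal charge. B3 has three neighbours, O1 and two hydrogens, and no formal charge either.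

The comparison is of electronic energies in the gas phase; reaction energies are differences between the reactant and the product, each at its lowest located minimum; both levels are run on one set of geometries, from B3LYP-D3(BJ)/def2-SVP. From M06-2X/def2-TZVP to ωB97M-V/def2-TZVP this step's reaction energy goes from -42.8 kcal/mol to -40.2 kcal/mol: a shift of +2.6 kcal/mol. Over 253 counted steps of this class, the median shift is +2.2 kcal/mol, with eight of ten between +1.8 kcal/mol and +2.6 kcal/mol; this step is among those counted and lies at the upper end of that span. On a further step of the class, the class's rule gives its reaction energy at ωB97M-V/def2-TZVP as the one at M06-2X/def2-TZVP plus 2.2 kcal/mol, usually to within 0.4 kcal/mol, that span's farthest reach from its median; the margin tells how well the one level can stand in for the other in this class, not how accurate either is. On this step: -42.8 kcal/mol plus 2.2 kcal/mol gives -40.6 kcal/mol; at ωB97M-V/def2-TZVP the calculation gives -40.2 kcal/mol, 0.4 kcal/mol away, inside the margin.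

How often such an estimate holds was counted on some computed cases of the class; for further cases it may hold less often.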